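Question: for the addition of `O=C=CCl` to `CC1=CC1`, follow the path from the reactant end to the product end and say where the transition state lies and in what order the new bonds appear.

Start with what the drawn structures show. In `O=[C:1]=[CH:7]Cl` the carbon C1 carries the oxygen by a double bond and is joined by a second double bond to C7. C7 bears a chlorine and a hydrogen. In `C[C:3]1=[CH:5]C1` the atoms C3 and C5 are the two ends of the double bond inside a three-membered ring. C3 bears a methyl group, C5 bears a hydrogen, and a methylene group bridges them. The product `C[C@@:3]12C[C@@H:5]1[C:1](=O)[C@H:7]2Cl` keeps the three-membered ring and has a four-membered ring joined to it along the shared edge.

Now the bonds. C7-C3 forms and C1-C5 forms. C7-C1 drops to a single bond, and C5-C3 drops to a single bond as well. The carbonyl group on C1 stays in place, and the chlorine stays on C7. The new bond at C3 meets a carbon with a methyl group; the new bond at C5 meets a carbon with a hydrogen.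

Three things are open. Where on the path does the transition state lie? How high is it? Do the two new bonds appear together or one after the other?

Two conventions come before any number. For the bonds, bond orders are Wiberg bond orders in the IAO basis. For the energies, the level is B3LYP-D3(BJ)/def2-SVP in the gas phase and the energies are given in electronic energy, unless something else is named; a barrier is counted from the complex of the two partners.

The place to look at is the top of the energy profile, and there the two distances between the partners. In the calculation, at 21% of the stretch of the path in which the bonds change the electronic energy at B3LYP-D3(BJ)/def2-SVP in the gas phase is 10.8 kcal/mol above the complex of the two partners, with C7-C3 at 2.79 Å (bond order 0.14), C1-C5 at 1.88 Å (0.44). As for the height, the computed profile has a 10.8 kcal/mol barrier in electronic energy above the complex of the two partners at B3LYP-D3(BJ)/def2-SVP in the gas phase. A single-point energy on the same geometry yields a 14.1 kcal/mol barrier in electronic energy above the complex of the two partners at ωB97M-V/def2-TZVP//B3LYP-D3(BJ)/def2-SVP in the gas phase.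

Beyond the top, the thing to watch is the carbon with the chlorine and its distance to the carbon with the methyl group, next to the bond at the carbonyl carbon. At the middle of the stretch the optimised path shows where both stand: at 50% of the stretch of the path in which the bonds change the electronic energy at B3LYP-D3(BJ)/def2-SVP in the gas phase is 5.4 kcal/mol above the complex of the two partners, with C7-C3 at 2.57 Å (bond order 0.40), C1-C5 at 1.55 Å (0.85).

What remains is the question of the sequence of the two new bonds, and here along the path C7-C3 lags behind C1-C5.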